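`CCC[C:8]1=[CH:6][C:4](C)(C)[S:2][CH:7]=[CH:1]1`

Two methyl groups sit on C4, the saturated ring carbon bonded to S2, and a propyl group sits on C8, with C6 between C4 and C8: `CCC[C:8]1=[CH:6][C:4](C)(C)[S:2][CH:7]=[CH:1]1>>CCC/[C:8]([CH:6]=[C:4](C)C)=[CH:1]/[CH:7]=[S:2]`. As drawn, from left to right, this step is a six-electron ring opening of a 2H-thiopyran, in which the bond from sulfur to the saturated ring carbon breaks, to an open-chain thiocarbonyl compound with a cis middle double bond. The reactant ring has six members, running S2, C4, C6, C8, C1, C7 and back to S2. It holds two double bonds, C6-C8 and C1-C7, joined through the single bond C8-C1. C6, C1 and C7 each bear one hydrogen, and S2 has two neighbours, C4 and C7. S2-C4 breaks, and the ring opens into a chain with S2 at one end and C4 at the other. S2-C7 rises to a double bond, leaving S2 as a terminal thiocarbonyl sulfur with C7 as its one neighbour. C4-C6 rises to a double bond, and C4 now bears its two methyl groups at the other end of the chain. C8-C1 rises to a double bond, with the propyl group on C8. C6-C8 and C1-C7 each drop to a single bond. On geometries from B3LYP-D3(BJ)/def2-SVP throughout: electronic energies in the gas phase, with barriers from the reactant at its lowest located minimum. +1.1 kcal/mol: by so much this step's barrier moves from B3LYP/def2-SVP, 22.1 kcal/mol, to B3LYP-D3(BJ)/def2-SVP, 23.2 kcal/mol. Over 290 steps of the class, computed alike, that change has a median of +0.1 kcal/mol; its middle eight tenths run from -0.1 kcal/mol to +0.5 kcal/mol: this step lies over the upper end of that span. Little comes from the class's median move, +0.1 kcal/mol, so look to the allowance; the barrier at B3LYP-D3(BJ)/def2-SVP of a next step computed alike is estimated by its barrier at B3LYP/def2-SVP with the class's median added, give or take 0.4 kcal/mol: no fewer than eight of ten counted steps lay within the allowance. With nothing added this step's barriers at B3LYP/def2-SVP and at B3LYP-D3(BJ)/def2-SVP lie 1.1 kcal/mol apart; the sum comes to 22.2 kcal/mol with the median, 1.0 kcal/mol away: outside the allowance. This step is one of the 290 steps counted. This step's barrier is better taken from ωB97M-V/def2-TZVP, which on the same geometries gives 31.2 kcal/mol.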